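`CC1=C(N)[CH2:6][C-:3]=[NH+:1]1>>Cc1c(N)[cH:6][cH:3][nH:1]1` and `CCN(C)C/[C:2](C)=[O+:10]\[O-:5]>>CCN(C)C[C:2]1(C)[O:5][O:10]1` are two computed reactions that share no molecule: the first reaction moves a hydrogen atom within a ring, and the second reaction closes a ring from a chain.

What goes into the first reaction is a five-membered ring built from one nitrogen atom and four carbon atoms. The ring bears a methyl group on a carbon next to nitrogen and an amino group on the adjoining carbon, and these two carbons are joined by a double bond. With labels the reactant is `CC1=C(N)[CH2:6][C-:3]=[NH+:1]1`. N1 carries a hydrogen and a formal positive charge and is drawn with a double bond to C3. C3 carries a formal negative charge and has no hydrogen of its own. C6 stands between C3 and the amino-bearing carbon; it is a methylene group, and H6 is one of its two hydrogens. H6 moves from C6 to the neighbouring C3: C6-H6 breaks and C3-H6 forms. The bond between the two carbons, C3-C6, gains double-bond character, and N1-C3 drops to a single bond. At the transition state three of the four named atoms, C3, C6 and H6, form a ring, and the changing bond to N1 lies outside it. The product `Cc1c(N)[cH:6][cH:3][nH:1]1` is a pyrrole that keeps the methyl and amino groups in their places. Both formal charges are gone, and C3 and C6 each bear one hydrogen. How high is the barrier to this shift, and what does it come to in each kind of energy?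

Each barrier is counted from the minimum at the reactant end of the path; all stand at ωB97M-V/def2-TZVP on geometries from B3LYP-D3(BJ)/def2-SVP in the gas phase. Temperature 298.15 K; zero-point and thermal terms from the frequencies at B3LYP-D3(BJ)/def2-SVP. The barrier of the first reaction, kind by kind, in kcal/mol: 17.4 (electronic energy), 15.3 (with zero-point energy), 15.3 (enthalpy), 15.1 (free energy, harmonic, 1 atm), 15.3 (free energy, low modes after Grimme, 1 M).

What goes into the second reaction, `CCN(C)C/[C:2](C)=[O+:10]\[O-:5]`, is an open chain: a carbonyl oxide that also holds a tertiary amine. The amine nitrogen bears an ethyl group, a methyl group and a methylene group, and this methylene group leads to C2. C2 bears a methyl group besides and is drawn with a double bond to O10. O10 has a formal positive charge and a single bond to the terminal O5, which has a formal negative charge. The terminal oxygen turns back to the carbon: C2-O5 forms, and C2-O10 drops to a single bond. The oxygen-oxygen bond is drawn single on both sides of the arrow. The product is a dioxirane, a three-membered ring of one carbon atom and two oxygen atoms. With labels it is `CCN(C)C[C:2]1(C)[O:5][O:10]1`; the formal charges are gone, and the amine part of the chain stands unchanged. How high does this ring closure come out in the same five kinds of energy?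

For the second reaction, in kcal/mol: 18.1 in electronic energy, 16.7 with zero-point energy, 16.7 as an enthalpy, 16.5 as a free energy (harmonic, 1 atm), 16.7 as a free energy (low modes after Grimme, 1 M).

Read off the drawings, the two reactions are alike in several respects. Each begins with a single molecule in which a formal positive and a formal negative charge sit on neighbouring atoms, and each ends with a single molecule drawn free of formal charges. In each, reactant and product hold the same atoms, and a double bond to the positively charged atom is given up. They also differ in several respects. The first reaction starts from a ring and keeps that ring, whereas the second reaction starts from a chain and closes a ring that was absent at the start. The first reaction breaks one bond and forms one, both to the same hydrogen; the second reaction forms one bond between carbon and oxygen and breaks none. The charged atoms are carbon and nitrogen in the first reaction and two oxygen atoms in the second. The amino group of the first reaction is primary and sits directly on the ring, while the amine of the second reaction is tertiary and is separated from the reacting carbon by a methylene group.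

On the points that such a comparison looks at, one or more of the bonds that form or break in the first reaction end at a hydrogen atom, in the second reaction none does; both start from one molecule and end as one. What does the zero-point energy do to each barrier? In the calculation, adding zero-point energy moves the first reaction's barrier by -2.1 kcal/mol and the second reaction's by -1.4 kcal/mol: the first reaction's step is the lower by 0.7 kcal/mol. What does the step from enthalpy to free energy do? From enthalpy to free energy (harmonic, 1 atm) the first reaction's barrier shifts by -0.2 kcal/mol and the second's by -0.2 kcal/mol: the two steps are about the same. Where do the two zero-point steps stand among other computed reactions of their kind? -2.1 kcal/mol is the first reaction's zero-point step; the 2,900 computed reactions from one molecule with a hydrogen among the atoms whose bonds form or break have a median of -3.7 kcal/mol, with the first tenth at -5.5 kcal/mol and the last at -2.6 kcal/mol: it lies above the last. Among the 4,051 computed reactions from one molecule with no hydrogen among the atoms whose bonds form or break the zero-point step has a median of -1.8 kcal/mol and its first and last tenth at -3.3 kcal/mol and -0.8 kcal/mol: the second reaction's, -1.4 kcal/mol, lies between these two tenths. From 1 atm to 1 M neither free-energy barrier moves: in each reaction one species becomes one saddle point. Counted as the first reaction's barrier less the second's, the gap is -0.7 kcal/mol in electronic energy and -1.4 kcal/mol in free energy (low modes after Grimme, 1 M): it has moved by less than 1.0 kcal/mol. Finally, as in 81 of 100 pairs of this kind, the reaction with a hydrogen among the atoms whose bonds form or break has the lower zero-point step.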